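`C[S@:5](=[O:9])[CH2:3][CH2:4]c1ccncc1>>C[S:5][OH:9].c1cc([CH:4]=[CH2:3])ccn1`

`C[S@@:5](=[O:9])[CH2:3][CH2:4]C=O>>C[S:5][OH:9].O=C[CH:4]=[CH2:3]`

Read from left to right, both reactions drawn here are of one class: each is a sulfoxide syn elimination.

The single change between the two structures is the group on C4: a 4-pyridyl group in the 4-pyridyl member, a formyl group in the formyl member. Each reactant is a methyl sulfoxide. S5 bears a methyl group, the oxygen O9 and a two-carbon chain, with C3 bonded to S5 and C4 at the other end of the chain. C4 carries H4 as well as the changed group. In the 4-pyridyl member, C4 is joined to the ring carbon opposite the nitrogen of a six-membered pyridine ring; in the formyl member, it is joined to the carbonyl carbon of an aldehyde. In both reactions H4-O9 forms, H4-C4 breaks and C3-S5 breaks, while C4-C3 rises to a double bond and S5-O9 drops to a single bond. The changed group stands directly on a reacting atom: C4 is the carbon that gives up H4 and becomes one end of the new double bond. Each reaction yields methanesulfenic acid, in which S5 keeps its methyl group and O9 bears the former H4. The second product is an alkene of C3 and C4 with the group still attached: a vinyl-substituted pyridine from the 4-pyridyl member, acrolein from the formyl member.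

No structure is optimised anew in the solvent model: the geometries are the gas-phase ones; either member's barrier starts from the reactant at its lowest located minimum; the barriers are told in electronic energy, all of them at B3LYP-D3(BJ)/def2-SVP; two barriers that lie 1.0 kcal/mol or less apart count as too close to call. In the gas phase the barrier is 22.6 kcal/mol for the 4-pyridyl member and 13.7 kcal/mol for the formyl member: the formyl member has the lower one, by 8.9 kcal/mol. In a conductor-like polarizable continuum model of toluene the calculation gives 23.4 kcal/mol for the 4-pyridyl member and 14.7 kcal/mol for the formyl member: the two lie 8.7 kcal/mol apart, and the formyl member has the lower barrier. Going from the gas phase to the conductor-like model of toluene, the barrier of the 4-pyridyl member moves by +0.8 kcal/mol, that of the formyl member by +1.0 kcal/mol; the formyl member's barrier less the 4-pyridyl member's makes a gap of -8.9 kcal/mol before the change and of -8.7 kcal/mol after, a move of 0.2 kcal/mol. Among 74 counted pairs that 69 reactions of the class form, 1.0 kcal/mol is the median size of a barrier's move and 0.3 kcal/mol that of a gap's; eight of ten gaps move by 0.8 kcal/mol or less; among the 59 pairs with a called gap in the gas phase the order is the same in the conductor-like model of toluene for 54, the other way round for none and too close to call for 5; the count holds this pair too. Turning to a further pair of the class, the estimate of the gap in the conductor-like model of toluene is the gap in the gas phase, to within 0.8 kcal/mol in eight cases of ten; a barrier by itself moves by 1.0 kcal/mol in the median, at least twice as far as a gap (0.3 kcal/mol); these numbers are on the change of medium alone, not on how true the continuum model is. This pair's gap moves by 0.2 kcal/mol, within the 0.8 kcal/mol that eight of ten keep; the order of the two holds, with the formyl member the lower in the gas phase as in the conductor-like model of toluene.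

How often such an estimate holds was counted on some computed cases of the class; for further cases it may hold less often.

The def2-SVP basis is too small for the bonds of oxidised sulfur. With the geometries unchanged, a better level, ωB97M-V/def2-TZVP, gives gas-phase barriers of 33.1 kcal/mol for the 4-pyridyl member and 22.2 kcal/mol for the formyl member.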